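What happens to the barrier of this step when I change the level of theory?

Let's take it slowly and begin with the drawing: `CCC(=O)c1ccccc1-[n:2]1[n:9][n:1][c:3](C)[n:7]1>>CCC(=O)c1ccccc1[N-:2][N+:7]#[C:3]C.[N:9]#[N:1]`. The left-hand molecule has a five-membered ring of four nitrogens and one carbon. Going round it, N2 is bonded to N9, N9 to N1, N1 to C3, C3 to N7, and N7 back to N2. N2 carries a benzene ring, and the ring carbon next to that attachment carries an ethyl ketone group. C3 carries a methyl group.

Now the right-hand side. C3-N1 and N2-N9 break, and N9 and N1 leave as a molecule of dinitrogen. What remains is a chain: the aryl group on N2, which bears a formal negative charge, then N7 with a formal positive charge, joined by a triple bond to C3, which still holds its methyl group.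

The step drawn here, read from left to right, is a loss of dinitrogen from a 2-substituted tetrazole to a nitrile imine.

The saddle point and the minima on both sides were optimised at B3LYP-D3(BJ)/def2-SVP, and every other level here is a single point on those geometries. Your question concerns this one saddle point, and we stay with it. How high does it stand at the level of the geometries? What is the reaction energy there? What do the other levels give for those two quantities?

What follows is electronic energy at B3LYP-D3(BJ)/def2-SVP in the gas phase, with each barrier counted from the reactant at its lowest located minimum, wherever nothing else is named. At the level of the geometries, the calculation arrives at a 39.0 kcal/mol barrier above the reactant at its lowest located minimum, in electronic energy at B3LYP-D3(BJ)/def2-SVP in the gas phase. The right-hand side of the step comes with a reaction energy of 17.4 kcal/mol between the separate, relaxed molecules of the two sides, in electronic energy at B3LYP-D3(BJ)/def2-SVP in the gas phase.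

Take the functional next: keep the basis set and leave out the dispersion term. This single point yields a 38.8 kcal/mol barrier above the reactant at its lowest located minimum, in electronic energy at B3LYP/def2-SVP//B3LYP-D3(BJ)/def2-SVP in the gas phase. For the two sides, the same single points yield a reaction energy of 11.6 kcal/mol between the separate, relaxed molecules of the two sides, in electronic energy at B3LYP/def2-SVP//B3LYP-D3(BJ)/def2-SVP in the gas phase. At B3LYP-D3(BJ)/def2-SVP, in electronic energy, the D3(BJ) dispersion term moves the barrier, counted from the reactant at its lowest located minimum, by 0.2 kcal/mol: the two values count as about the same.

Now the basis sets, one after another, with the dispersion term back in place. The next single point brings a 38.5 kcal/mol barrier above the reactant at its lowest located minimum, in electronic energy at B3LYP-D3(BJ)/6-31G(d)//B3LYP-D3(BJ)/def2-SVP in the gas phase. Its figure for the two sides is a reaction energy of 20.1 kcal/mol between the separate, relaxed molecules of the two sides, in electronic energy at B3LYP-D3(BJ)/6-31G(d)//B3LYP-D3(BJ)/def2-SVP in the gas phase. In electronic energy in the gas phase, the change from B3LYP-D3(BJ)/def2-SVP to B3LYP-D3(BJ)/6-31G(d)//B3LYP-D3(BJ)/def2-SVP moves the barrier, counted from the reactant at its lowest located minimum, by 0.5 kcal/mol: the two values count as about the same.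

One basis set remains. Here the saddle point stands at a 35.5 kcal/mol barrier above the reactant at its lowest located minimum, in electronic energy at B3LYP-D3(BJ)/def2-TZVP//B3LYP-D3(BJ)/def2-SVP in the gas phase. The two sides of the step come with a reaction energy of 12.6 kcal/mol between the separate, relaxed molecules of the two sides, in electronic energy at B3LYP-D3(BJ)/def2-TZVP//B3LYP-D3(BJ)/def2-SVP in the gas phase. In electronic energy in the gas phase, the change from B3LYP-D3(BJ)/def2-SVP to B3LYP-D3(BJ)/def2-TZVP//B3LYP-D3(BJ)/def2-SVP lowers the barrier, counted from the reactant at its lowest located minimum, by 3.5 kcal/mol.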